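In `O1CC2(CO[CH:6]OC2)COC1C(O)=O.O(C)C([CH:1]=[CH2:5])=O>>COC(=O)[CH:1][CH2:5][C@H:6]1OCC2(CO[C@@H](C(=O)O)OC2)CO1`, C6 of the substrate is the radical carbon, and it stands between two oxygens of a six-membered ring; the carboxylic acid group sits on the other ring of the spiro system. In the methyl acrylate, C1 bears the ester group and C5 is the methylene end of the double bond. The step is an attack of a carbon radical on an alkene that carries an acceptor group. As drawn, C6-C5 forms and C5-C1 drops to a single bond, leaving C1 as the radical carbon next to the ester group.

The forecaster reasoned that the lone pairs of the two oxygens would make C6 strongly nucleophilic and somewhat stabilised. It argued that the acrylate would be electron-poor and that polar effects should favour this pairing. The forecaster reasoned that a new sigma bond in place of a pi bond should make the step clearly exothermic, and that delocalisation of the product radical into the ester group should add to this. The forecaster concluded that the transition state should therefore be early and that the forming bond should be long. The forecaster thought that weak binding between the associated partners would be lost and that this would raise the barrier somewhat.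

The reactant shows C5-C1 at 1.32 Å at the start of the path. The computed saddle point has C6-C5 measuring 2.44 Å in the transition state, next to C5-C1 measuring 1.35 Å at the saddle point. The product has C6-C5 at 1.57 Å at the path's end, next to C5-C1 measuring 1.47 Å at the path's product end. For the forming bond, the blind guess of 2.32 Å for C6-C5 at the saddle lay 0.12 Å too short.

Turning to the energies, the zero is the complex of the two partners, with gas-phase free energy (low modes treated after Grimme, 1 atm and 298 K). A neural network potential named OrbMol v2 provided the energies and coordinates. The computation shows a 2.8 kcal/mol barrier. The blind forecast of 8.0 kcal/mol for the barrier came out 5.2 kcal/mol too high. For the step as a whole, the computed balance is a -18.2 kcal/mol reaction energy, from start to end of the path. The barrier counts from a single conformer and arrangement of the partners, and a lower one is not ruled out. The potential was trained to match ωB97M-V with def2-TZVPD.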